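A: How high is the barrier when this ring moves?

B: The drawing comes first. `c1(Nc2c(cc(F)cc2)F)ccc(C(c2c(ccc(c2)C[CH2:1][C:6]2([OH:4])[CH2:8][CH2:3][N:2]([CH2:9][CH2:7]2)[CH3:5])OC)=O)cc1`

A: What moves in it?

B: The ring C8-C3-N2-C9-C7-C6, with N2 and C6 across from each other. N2 carries the methyl C5, and C6 carries the hydroxyl O4 and the chain that starts at C1. No bond forms or breaks: this is a piperidine ring passing out of its chair. C5 on N2 is axial, C1 on C6 is equatorial and O4 on C6 is axial in the starting chair. Whether this chair is the lower of the two was not computed.

A: Where do the numbers come from?

B: A neural network potential named OrbMol v2 provided energies and structures.

A: What was the forecast?

B: The forecaster saw N2 and the fully substituted C6 at opposite ends of the ring and took the motion for the familiar passage from chair to twist-boat, softened a little by nitrogen, whose shorter bonds and missing substituent were thought to ease the eclipsing around C3-N2 and C9-N2, mistakenly in the case of the shorter bonds, which bring eclipsed groups closer together. The forecaster then judged the starting chair already strained, with the methyl C5 axial on N2 in the poorer invertomer and the hydroxyl O4 axial on C6 at a smaller cost. Leaving the chair was thought to relieve both sets of contacts as the substituents splayed outward, and that pulled both the barrier and the end energy beneath those of a plain ring. The long chain through C1 was treated as a spectator following C6, with the aromatic part remote. In the twist-boat, the forecaster reasoned, O4 came nearer N2 across the ring, and the hydroxyl hydrogen perhaps leaned toward the nitrogen lone pair for some extra stabilisation, though the geometry looked poor. On those grounds the forecaster settled on a barrier and an end energy both below those of a plain ring.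

A: And the calculation?

B: The measure is gas-phase electronic energy, from the starting form. The path crosses an 11.2 kcal/mol barrier. The path started from a single starting conformer. For the barrier the guess came to 8.5 kcal/mol, 2.7 kcal/mol too low.

A: Where does the path end?

B: The ring starts as a chair and ends as a twist-boat. Counted from the start, the final form is 3.9 kcal/mol higher. The guess of 3.0 kcal/mol for the end minus the start ended up 0.9 kcal/mol too low. The path also carries a barrier of 7.3 kcal/mol for the way back.

A: What stands behind those energies?

B: The potential imitates ωB97M-V in def2-TZVPD.

A: How does the nitrogen look along the path?

B: In the chair the angle sum at N2 is about 335°, at the transition state 337°, in the twist-boat about 335°.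

A: And the ring as a whole?

B: The ring's puckering amplitude is 0.54 Å in the chair, 0.56 Å at the transition state and 0.78 Å in the twist-boat.

A: What lies outside this path?

B: Other ways out of this chair, and the other chair, were not computed.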